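`CCC[CH2:5][OH:3].CCOC[CH:8]=[O:4]>>CCC[CH:5]=[O:3].CCOC[CH2:8][OH:4]`

`CCC[CH2:5][OH:3].COC(=O)OC[CH:8]=[O:4]>>CCC[CH:5]=[O:3].COC(=O)OC[CH2:8][OH:4]`

Read from left to right, both reactions drawn here are of one class: each is an uncatalysed transfer of two hydrogens from an alcohol to a carbonyl group.

The single change between the two structures lies in the aldehyde: the ethoxy member carries an ethoxy group where the methoxycarbonyloxy member carries a methoxycarbonyloxy group. In each member this group is joined through an oxygen atom to the methylene carbon of the aldehyde, and that methylene carbon is bonded to the carbonyl carbon C8. The group therefore stands one atom away from C8, on an atom that is itself outside the bonds that change. The other reactant is butanol in both members, an unbranched primary alcohol whose carbinol carbon C5 bears the hydrogen H5 and whose hydroxyl oxygen O3 bears the hydrogen H3. The carbonyl group of the aldehyde consists of C8 and O4. Two bonds break, H5-C5 and O3-H3, and two bonds form, H5-C8 and H3-O4. C5-O3 rises to a double bond, and C8-O4 drops to a single bond. The products are the aldehyde butanal and a primary alcohol, which bears the ethoxy group in the ethoxy member and the methoxycarbonyloxy group in the methoxycarbonyloxy member.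

The zero of both barriers is the separated molecules; gaps of 1.0 kcal/mol or less are left uncalled; every barrier below is an electronic energy in the gas phase; each structure is the one optimised at B3LYP-D3(BJ)/def2-SVP, whatever the level of its energy. For the ethoxy member the barrier at B3LYP-D3(BJ)/def2-SVP is 15.9 kcal/mol, for the methoxycarbonyloxy member it is 15.8 kcal/mol; with 0.1 kcal/mol between the two, the barriers are too close to call. The barriers at B3LYP-D3(BJ)/def2-TZVP are 21.8 kcal/mol for the ethoxy member and 20.6 kcal/mol for the methoxycarbonyloxy member; the gap is 1.2 kcal/mol, and the lower barrier is the methoxycarbonyloxy member's. From B3LYP-D3(BJ)/def2-SVP to B3LYP-D3(BJ)/def2-TZVP the ethoxy member's barrier moves by +5.9 kcal/mol and the methoxycarbonyloxy member's by +4.8 kcal/mol; with its sign, as the methoxycarbonyloxy member's barrier less the ethoxy member's, the gap reads -0.1 kcal/mol and then -1.2 kcal/mol: a move of 1.1 kcal/mol. For the 271 pairs counted in this class, which 267 reactions make up, the sizes of the moves have these medians: 5.6 kcal/mol for a barrier, 0.4 kcal/mol for a gap; for eight of ten gaps the move is 0.8 kcal/mol or less; of the 163 pairs whose gap is called at B3LYP-D3(BJ)/def2-SVP, the order at B3LYP-D3(BJ)/def2-TZVP is the same in 129, the reverse in none and too close to call in 34; this pair is among those counted. Where a further pair of the class comes in, the gap at B3LYP-D3(BJ)/def2-TZVP is estimated as the gap at B3LYP-D3(BJ)/def2-SVP, plus or minus 0.8 kcal/mol in eight cases of ten; a barrier by itself moves by 5.6 kcal/mol in the median, at least twice as far as a gap (0.4 kcal/mol); how true either level is lies outside these numbers. With 1.1 kcal/mol, the move of this pair's gap lies beyond the allowance of 0.8 kcal/mol; too close to call at B3LYP-D3(BJ)/def2-SVP, the pair's order is called at B3LYP-D3(BJ)/def2-TZVP: the methoxycarbonyloxy member has the lower barrier.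

How often such an estimate holds was counted on some computed cases of the class; for further cases it may hold less often.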